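Given only the drawing `c12ccccc1c(ns2)NC(=O)[C@@H]([N:1](CCC[CH2:8][Br:2])CC)C>>C(Nc1c2c(sn1)cccc2)(=O)[C@H](C)[N+:1]1(CC)CCC[CH2:8]1.[Br-:2]`, the forecaster reasoned that the lone pair of N1 should attack C8 from the rear. What happens here is a displacement of bromide by an amine of the same chain, which closes a ring. In the reactant, N1 carries an ethyl group, a chain of four carbons ending at C8, and a carbon that bears a methyl group and the amide. Br2 is bonded to C8, N1-C8 forms and C8-Br2 breaks. The product is a ring of five atoms with a positively charged nitrogen, and bromide stands apart from it as an anion.

The forecaster pictured a neutral molecule giving a separated cation and anion. It reasoned that charges separating in the gas phase would make the step intrinsically costly. Several features were expected to offset that cost. Bromide should be a good leaving group, and the amine should be a fairly strong nucleophile. The forecaster thought the amide carbonyl would temper that nucleophile slightly. The tether was expected to close the ring at low cost, though it should bend the nitrogen, carbon and bromine arrangement somewhat away from linear. The forecaster judged the amide hydrogen the most important feature, which might reach toward the departing bromide and stabilise its growing negative charge. The polar amide and the ring could also help through electrostatics. Some contact in the reactant might offset part of that gain. From this balance the forecaster arrived at a single figure for the barrier. It reasoned that charge separation in the gas phase should stretch C8-Br2 substantially beyond its normal length. The forecaster expected N1-C8 to be fairly advanced at the transition state, with a length above that of the final bond.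

Both geometries and energies were obtained with OrbMol v2, which is a neural network potential. Counting starts at the path's first minimum, in gas-phase electronic energy.

The step comes out with a 22.5 kcal/mol barrier. The blind forecast of 23.0 kcal/mol for the barrier turned out 0.5 kcal/mol too high. Its energy balance is a -12.5 kcal/mol reaction energy, from one end of the path to the other, with the products still together as an ion pair. The path was followed from a single starting conformer.

Now the geometry. The Wiberg bond orders are those of GFN2-xTB. The computed values are N1-C8 with a bond order of 0.31 at the saddle and C8-Br2 with a bond order of 0.56. Calculated lengths for the breaking bond are C8-Br2 at 1.95 Å at the reactant end of the path and C8-Br2 at 2.49 Å at the saddle. The guess of 2.60 Å for C8-Br2 ended up 0.11 Å too long. For the forming bond, the optimised structures give an N1-C8 distance of 1.53 Å at the product end and N1-C8 at 2.07 Å in the transition structure. The guess of 2.07 Å for N1-C8 was right to the printed digit. The potential imitates ωB97M-V with def2-TZVPD.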